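`[CuH:4]<-1(<-[CH:3](=[CH2:2]1)C[S@+](CC1=CC(Nc2c1cc(cc2)-c1ccccc1OC)(C)C)[O-])<-[C]1N(C=CN1c1c(C)cc(C)cc1C)c1c(cc(cc1C)C)C`

Next to Cu4 sit a hydride, H4, a carbene carbon, and the alkene C3-C2. That alkene is the vinyl end of an allyl group, and the allyl group hangs on the sulfur of a sulfoxide. The sulfur is a stereocentre, and its other substituent is a methylene leading to a benzene ring fused to a nitrogen ring, with a gem-dimethyl carbon in the nitrogen ring and a methoxyphenyl group at the far end of the molecule.

Here is the step, start and end in one line:

`[CuH:4]<-1(<-[CH:3](=[CH2:2]1)C[S@+](CC1=CC(Nc2c1cc(cc2)-c1ccccc1OC)(C)C)[O-])<-[C]1N(C=CN1c1c(C)cc(C)cc1C)c1c(cc(cc1C)C)C>>[Cu:4]([CH2:2][CH2:3]C[S@+](CC1=CC(C)(Nc2c1cc(-c1ccccc1OC)cc2)C)[O-])<-[C]1N(C=CN1c1c(C)cc(cc1C)C)c1c(cc(cc1C)C)C`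

Read the start first. An arrow shows a ligand atom that lends electrons to the metal, and neighbouring carbons with arrows are held side-on as one unit. The ligands of Cu4 at the start include a dimesityl imidazolylidene carbene. The carbene stays on Cu4 from start to end, and the sulfoxide and the fused ring system come through the step untouched.

The drawing shows an insertion of an alkene into a copper-hydrogen bond that leaves copper on the end carbon. Now follow the moving atoms. As the drawing has it, C3-H4 forms while Cu4-H4 and Cu4-C3 break. C2 ends as a methylene bonded to Cu4, and C3 ends as a methylene in a saturated chain that runs on to the sulfoxide.

The source of both geometries and energies is OrbMol v2, which is a neural network potential; it was trained to reproduce ωB97M-V/def2-TZVPD, and geometries and energies carry a correction from a small network, which learned at that level from related steps but from none that leave copper on the end carbon. Two questions about the chemistry come next, and then one about the electrons.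

Which carbon of the alkene ends up on copper, and what settled that? The drawing fixed the direction of addition, the calculation did not find it, and the direction that puts Cu4 on C3 is not told here. Was any other part of the molecule tried, such as the sulfoxide or the ring nitrogen? No other reactive group of the molecule was examined. Which spin state does the complex carry along the path? The complex was treated as a singlet throughout.

Now the shape, beginning at the metal. Cu4-H4 passes from 1.56 Å in the starting form to 1.63 Å at the top of the barrier. Cu4-C3 goes from 2.03 Å in the starting form to 2.04 Å at the top of the barrier. C3-H4 reads 1.55 Å at the top of the barrier. In the starting form C3-C2 is 1.38 Å, at the top of the barrier 1.45 Å. Bond lengths at the end are left out, as too few were checked.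

Then the energies. Gas-phase electronic energy is meant, measured from the starting minimum. Getting H4 across costs a climb of 13.7 kcal/mol to the saddle point. The barrier comes from one starting conformer. Counted from the start, the final form is 21.5 kcal/mol lower. From there the alkyl copper faces a barrier of 35.2 kcal/mol for the way back. Zero-point energy is left out of the electronic energies, while a hydrogen moves in this step.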